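`O[C:5](=[O:4])[CH3:6].C[C:7](C)=[C:8]=N`

The bonds change within a ring of six atoms: H6, C8, C7, O4, C5 and C6. Four of them come from the acid `CC(=O)O`, labelled `O[C:5](=[O:4])[CH3:6]`, and two from its partner `CC(C)=C=N`, labelled `C[C:7](C)=[C:8]=N`. In the acid, C6 is the methyl carbon and carries H6, C5 is the carboxyl carbon, and O4 is the carbonyl oxygen. In the partner, C7 bears the two methyl groups and is doubly bonded to C8, which in turn is doubly bonded to nitrogen.

The product is `[H]/N=[CH:8]\[C:7](C)(C)[O:4][C:5](O)=[CH2:6]`. Reading the two sides against each other gives the list of changes. H6-C8 forms and O4-C7 forms, while C6-H6 breaks. Around the ring the drawn bonds shift to suit: C6-C5 rises to a double bond, C5-O4 drops to a single bond, and C7-C8 drops to a single bond. The hydrogen moves from one carbon to another, and the oxygen ends up on the carbon with the two methyl groups.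

That leaves three things open. Do the hydrogen transfer and the closing of the carbon-oxygen bond go hand in hand, or one after the other? Where on the path does the top of the climb lie? And how high is it?

Two conventions are needed before walking along the path: by bond order is meant the Wiberg bond order in the IAO basis, and energies are given in electronic energy at B3LYP-D3(BJ)/def2-SVP in the gas phase, unless something else is named, and a barrier is counted from the complex of the two partners.

At the reactant end, the things to look at are how close H6 stands to its new carbon and how close O4 stands to C7. In the calculation, 2% into the stretch of the path in which the bonds change, the electronic energy at B3LYP-D3(BJ)/def2-SVP in the gas phase stands at 32.3 kcal/mol above the complex of the two partners; H6-C8 is 1.92 Å long (bond order 0.05), O4-C7 is 2.31 Å long (0.04), C6-H6 is 1.11 Å long (0.86).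

Next comes the question of where the top is. On this path the transition state lies at 31% of the stretch of the path in which the bonds change. The computed climb to that point is a barrier in electronic energy above the complex of the two partners at B3LYP-D3(BJ)/def2-SVP in the gas phase that comes to 56.3 kcal/mol. On the same geometries a second calculation arrives at a barrier in electronic energy above the complex of the two partners at ωB97M-V/def2-TZVP//B3LYP-D3(BJ)/def2-SVP in the gas phase that comes to 63.2 kcal/mol.

Beyond the top, the hydrogen and the oxygen are again worth watching side by side: what remains of the old bond to C6, and what distance still separates O4 from C7? Toward the product end, 75% into the stretch of the path in which the bonds change, the electronic energy at B3LYP-D3(BJ)/def2-SVP in the gas phase stands at 43.4 kcal/mol above the complex of the two partners; H6-C8 is 1.11 Å long (bond order 0.83), O4-C7 is 1.83 Å long (0.63), C6-H6 is 1.91 Å long (0.06).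

What remains is the question of sequence, taken in two parts. For the two bonds to the hydrogen, along the path C6-H6 and H6-C8 change together. For the hydrogen's arrival set against the closing of the carbon-oxygen bond, along the path H6-C8 changes before O4-C7.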